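`C1N(C(c2c(O)[c:7]c(OC[CH:1]=[CH2:6])c(C(C)C)c2F)=O)Cc2c1cccc2`

The bonds in play are C1-C7 and C6-C1, and we put the step on the board as drawn: `C1N(C(c2c(O)[c:7]c(OC[CH:1]=[CH2:6])c(C(C)C)c2F)=O)Cc2c1cccc2>>c1c2CN(C(=O)c3c(F)c(c4OC[C@@H:1]([c:7]4c3O)[CH2:6])C(C)C)Cc2ccc1`. C1-C7 forms. C6-C1 turns into a single bond. As drawn, no bond breaks. The step is an attack of an aryl radical on an allyl group that closes a five-membered ring.

Let us look at what surrounds the reacting atoms. In the reactant, C7 is the ring carbon that carries the radical. On one side of it stands the ring carbon with the hydroxyl group, and on the other the ring carbon with the ether oxygen. That oxygen reaches C1 through one methylene group, and C1 bears C6 and a single hydrogen. Next to the ether carbon sits the isopropyl group, then comes the fluorine, and then the amide carbonyl group. In the product, the methylene carbon C6 carries the radical.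

We have three questions for the calculation. How far apart are C1 and C7 at the transition state? What has become of C6-C1 there? How high is the climb?

The optimised saddle point shows C1-C7 at 2.38 Å in the transition state, beside C6-C1 at 1.34 Å in the transition structure. We set next to these C6-C1 at 1.32 Å at the reactant end. Then come C6-C1 at 1.48 Å at the end of the path and C1-C7 at 1.52 Å at the path's end.

Now to the energies: values are gas-phase free energy (298 K, 1 atm, low modes after Grimme), counted from the minimum at the start of the path. A neural network potential named OrbMol v2 provided both energies and geometries. For the climb, the computation yields a barrier that comes to 1.8 kcal/mol. And where does the step finish? It comes out with a reaction energy of -36.7 kcal/mol between the path's two minima. One starting conformer stands behind the barrier. The potential was trained to match ωB97M-V in def2-TZVPD.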